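In `CC(C)[C:1]1=[CH:8]CCC[C@H:7]1[N:6]=[N+:2]=[N-:5]>>CC(C)[C:1]1=[CH:7]CCC[C@@H:8]1[N:5]=[N+:2]=[N-:6]`, the bond N5-C8 has to be made and the bond N6-C7 has to be broken. As drawn, from left to right, this step is a [3,3]-sigmatropic shift of an allylic azide (Winstein rearrangement). The two sides of this step are mirror images of one molecule, which a drawing without stereo marks does not show: the step is degenerate.

What carries the reacting atoms? The carbon skeleton is a six-membered ring of C1, C8, C7 and three methylene groups, and these three methylene groups link C8 to C7.

What sits at the ring's reacting carbons? The drawn double bond joins C1 and C8. C1 bears an isopropyl group and no hydrogen, and C8 bears one hydrogen. C7 is bonded to C1, bears one hydrogen and the azide group, and is a stereocentre.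

How is the azide group drawn? It is a chain of three nitrogens: N6 is bonded to C7, N2 stands in the middle with a formal positive charge, and N5 is the free end with a formal negative charge.

What is new in the product? N5 is bonded to C8, which is now the stereocentre and bears one hydrogen. C7-C1 rises to a double bond, and C1-C8 drops to a single bond. N6 is now the free end of the azide group, with the formal negative charge.

The two barriers are taken from the reactant at its lowest located minimum; one level serves throughout, B3LYP-D3(BJ)/def2-SVP in the gas phase, for geometries and harmonic frequencies too; in this class one molecule passes through the saddle point. The energy that vibrations keep at absolute zero, the zero-point energy, differs between starting point and saddle point: that difference is added to the electronic barrier. This step's barrier is 23.8 kcal/mol in electronic energy and 22.5 kcal/mol with zero-point energy: a correction of -1.3 kcal/mol. The median of the corrections over 141 counted steps of this class is -1.3 kcal/mol; between -1.6 kcal/mol and -1.1 kcal/mol lie four of five; the step told here lies inside that range. With only the electronic barrier of a further step in hand: take off 1.3 kcal/mol, keep 0.3 kcal/mol as margin; at least four of five counted steps lay inside. On this step the rule predicts 22.5 kcal/mol, the calculation finds 22.5 kcal/mol, 0.0 kcal/mol away, inside the margin.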